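Question: for the step `CC[C@@:9]1([C:8]#[N:5])CO1>>CC[C@@:9]1([N+:5]#[C-:8])CO1`, which bonds change, and what does its barrier say for a further step of the same class?

C9 bears an ethyl group and a cyano group, and it is a ring atom of an epoxide, bonded also to the ring oxygen and the ring methylene carbon. A carbon-nitrogen bond forms and a carbon-carbon bond breaks: this step and the other members of its class, steps that start from one molecule, taken from two public data sets and computed anew, share this pattern of bonds. Of a structure only the changing bonds, and which of them have an atom in common, decide on membership; 10 non-hydrogen atoms is the largest member's size.

The answer starts at C9, a stereocentre as drawn, with four different neighbours and no hydrogen. Its bond to the cyano group runs to C8, a carbon with two neighbours, C9 and N5, and C8 is joined to N5 by a triple bond. N5 is the terminal atom of the reactant's cyano group, with C8 as its one neighbour and no formal charge. The reactant is a neutral molecule, and so is the product, which is an isomer of it. C9-C8 breaks and C9-N5 forms. These two changing bonds have C9 in common, and their other ends, C8 and N5, are bonded to each other. The product `[C-:8]#[N+:5][C@:9]1(CC)CO1` carries an isocyano group on C9: N5 now bears a formal positive charge and is bonded to C9 and C8, while C8 is the terminal atom, with a formal negative charge.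

In this class one molecule passes through the saddle point; level, geometries and harmonic frequencies: B3LYP-D3(BJ)/def2-SVP; an ideal gas, 298.15 K, 1 atm; barriers count from the minimum at the reactant end of the path. From electronic to Gibbs free energy a barrier adds three changes: zero-point energy, thermal enthalpy, and entropy times minus the temperature. In electronic energy the barrier is 58.9 kcal/mol, in free energy 57.2 kcal/mol: this step's correction comes to -1.7 kcal/mol. 250 steps counted for the class: a median correction of -2.0 kcal/mol, four in five between -3.3 kcal/mol and -1.3 kcal/mol; this step's correction lies inside that range. With 2.0 kcal/mol taken off, the electronic barrier met the barrier in free energy within 1.3 kcal/mol in at least four of five counted steps; the same serves for a further step of the class. Tried on this step: 58.9 kcal/mol with 2.0 kcal/mol taken off comes to 56.9 kcal/mol; the calculation gives 57.2 kcal/mol: 0.3 kcal/mol off, inside the margin.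

How often such an estimate holds was counted on some computed cases of the class; for further cases it may hold less often.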